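How do I read these two reactions off their drawings, bond by bond, and what does the calculation then say about each of them?

Start with the two drawings: `[H]/[N:9]=[N:5]/[N:3]=[C:8](\C)N>>C[C:8]1(N)[NH:9][N:5]=[N:3]1` is the first reaction, and `[H]/[O+:4]=[C-:10]\[CH2:12]C(N)=O>>NC(=O)/[CH:12]=[CH:10]\[OH:4]` is the second reaction. They share no molecule, and we take them one at a time.

What goes into the first reaction is `[H]/[N:9]=[N:5]/[N:3]=[C:8](\C)N`, an open chain with no ring in it. Read it from the carbon end. C8 carries a methyl group and an amino group, and it is doubly bonded to N3. N3 is singly bonded to N5, and N5 is doubly bonded to N9, the nitrogen at the end of the chain, which carries one hydrogen. The chain has two double bonds with one single bond between them, and its two ends are C8 and N9. Count the bonds to hydrogen while you are here: three in the methyl group, two in the amino group, one on N9, six altogether.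

Now the changes. The two ends of the chain meet: C8-N9 forms, and it is the one new bond of the drawing. Around it the double bonds move over by one place. C8-N3 drops to a single bond, N3-N5 rises to a double bond, and N5-N9 drops to a single bond. N9 keeps its hydrogen throughout, and the methyl and amino groups stay on C8 untouched. The product `C[C:8]1(N)[NH:9][N:5]=[N:3]1` holds a ring of four atoms, one carbon and three nitrogens, that the chain did not have. C8, which had three neighbours, now has four: the methyl carbon, the amino nitrogen, N3 and N9. At the saddle point the reacting atoms form a ring of four atoms as well.

Each barrier is counted from the minimum at the reactant end of the path; all stand at ωB97M-V/def2-TZVP on geometries from B3LYP-D3(BJ)/def2-SVP in the gas phase. Zero-point and thermal terms come from a frequency calculation at B3LYP-D3(BJ)/def2-SVP, at 298.15 K. The barrier of the first reaction, kind by kind, in kcal/mol: 22.5 (electronic energy), 22.0 (with zero-point energy), 21.4 (enthalpy), 23.0 (free energy, harmonic, 1 atm), 22.9 (free energy, low modes after Grimme, 1 M).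

The second reaction starts from `[H]/[O+:4]=[C-:10]\[CH2:12]C(N)=O`, again an open chain, built from other elements. At one end stands a primary amide group, a carbonyl carbon with its oxygen and an amino nitrogen. That carbonyl carbon is bonded to C12, which carries two hydrogens, one of them H12. C12 is singly bonded to C10, and C10 is drawn with a formal negative charge and a double bond to O4. O4 is drawn with a formal positive charge and carries one hydrogen. C10 has two neighbours in the drawing, C12 and O4, and bears no hydrogen of its own. Count the bonds to hydrogen here too: two on the amide nitrogen, two on C12, one on O4, five altogether.

What changes is the place of H12. C12-H12 breaks and C10-H12 forms, the hydrogen moving from one carbon to the carbon next to it. C10-C12 rises to a double bond, and C10-O4 drops to a single bond. In the product `NC(=O)/[CH:12]=[CH:10]\[OH:4]` both formal charges are gone, O4 is the oxygen of a hydroxyl group, and C10 holds the former H12, O4 and a double bond to C12. The amide group is carried through unchanged, now attached to a carbon of the carbon-carbon double bond. There is no ring at the start or at the end. At the saddle point three of the four named atoms form a ring, and a bond that changes lies outside it.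

From electronic energy to free energy, the second reaction's barrier in kcal/mol reads 26.4 (electronic energy), 24.3 (zero-point energy added), 24.2 (enthalpy), 24.3 (free energy, harmonic, 1 atm), 24.4 (free energy, low modes after Grimme, 1 M). Moving the standard state from 1 atm to 1 M leaves both free-energy barriers as they are: in each reaction one species goes in and one saddle point comes out. What is left of the last step once the standard state is set aside, about -0.1 in the first reaction and about 0.0 kcal/mol in the second, is the low modes' treatment after Grimme.

Now hold the two drawings next to each other. They are alike in several ways. Each reactant is an open chain, and each carries a nitrogen with two hydrogens that takes no part. Each drawing marks four bonds that change. In each exactly one bond forms, and in each a double bond turns up where a single bond stood. Every atom that goes in is still there at the end. They are unlike in several ways too. One drawing ends in a ring, the other in a chain. The changing atoms of one are a carbon and three nitrogens, those of the other two carbons, an oxygen and a hydrogen. One reactant is drawn without formal charges, the other with two. In one drawing none of the marked bonds breaks, in the other one does.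

Looking at which atoms sit at the ends of the changing bonds, one or more of the bonds that form or break in the second reaction end at a hydrogen atom, in the first reaction none does; both start from one molecule and end as one. For the ring closure and the hydrogen shift, the calculation finds that zero-point energy shifts the second reaction's barrier by -2.1 and the first reaction's by -0.5 kcal/mol; 1.6 kcal/mol lies between the two steps, and the lower one is the second reaction's. Six bonds to hydrogen stand in the chain of nitrogens as drawn and five in the amide, and the first reaction has six modes above 2,500 cm-1 in the reactant and six at the saddle point; the second has five and four; in both the first count equals the number of bonds to hydrogen atoms; in the second reaction one bond to hydrogen breaks, C12-H12, and one such mode is missing at the saddle point; in the first reaction none breaks and none is missing. With C12-H12 the bond to hydrogen that breaks, the modes above 2,500 cm-1 move the first reaction's barrier by +0.1 and the second's by -3.6 kcal/mol: the second reaction's part is the lower by 3.7 kcal/mol; all other modes together move the first's by -0.6 and the second's by +1.5 kcal/mol. Ring closure and hydrogen shift make a pair in which, as in 79 of 100 pairs of this kind, the reaction with a hydrogen among the atoms whose bonds form or break has the lower zero-point step. The modes above 2,500 cm-1 are the stretches of the bonds to hydrogen; in the second reaction the hydrogen whose bond breaks has no such stretch at the saddle point, and that stretch's zero-point energy comes off the barrier. Turning to the chain of nitrogens that closes on its carbon, among the 2,894 reactions from one molecule with no hydrogen among the atoms whose bonds form or break, whose changing bonds close a ring of four, the zero-point step has a median of -1.9 and its first and last tenth at -3.3 and -0.8 kcal/mol: the first reaction's, -0.5 kcal/mol, lies above the last. For the amide with its shifting hydrogen, among the 830 reactions from one molecule, where a hydrogen goes from carbon to carbon, the zero-point step has a median of -3.7 and its first and last tenth at -5.2 and -2.7 kcal/mol: the second reaction's, -2.1 kcal/mol, lies above the last. Between the ring closure and the hydrogen shift, in electronic energy the second reaction's barrier is the higher by 3.9 kcal/mol, in free energy (low modes after Grimme, 1 M) by 1.5 kcal/mol: the gap has shrunk by 2.4 kcal/mol.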